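`C[C:6](C)=[S+:3][O-:9].O=[N+]([O-])c1ccc([C:8]#[CH:4])cc1>>C[C:6]1(C)[S:3][O:9][C:8](c2ccc([N+](=O)[O-])cc2)=[CH:4]1`

`C[C:6](C)=[S+:3][O-:9].Brc1ccc([C:8]#[CH:4])cc1>>C[C:6]1(C)[S:3][O:9][C:8](c2ccc(Br)cc2)=[CH:4]1`

The two reactions drawn here belong to one class: read from left to right, each is a 1,3-dipolar cycloaddition of a sulfine (a thiocarbonyl oxide) to an alkyne.

The sulfine is the same molecule in the 4-nitrophenyl member and the 4-bromophenyl member: a carbon, C6, carrying two methyl groups and double-bonded to sulfur S3, with oxygen O9 on that sulfur. As drawn, S3 bears a plus charge and O9 a minus charge. The alkyne partner has the same frame in both: a terminal triple bond between C4, which carries one hydrogen, and C8, which carries a benzene ring.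

Two bonds form, the same two in both reactions. C6-C4 joins the sulfine carbon to the hydrogen-bearing alkyne carbon, and O9-C8 joins the sulfine oxygen to the ring-bearing alkyne carbon. No atom leaves. C6-S3 drops to a single bond and C4-C8 drops to a double bond, while S3 stays bonded to both C6 and O9.

The one group changed is the aryl group on C8: 4-nitrophenyl in the 4-nitrophenyl member, 4-bromophenyl in the 4-bromophenyl member. C8 is an atom that gains a bond, and this group sits directly on it. The two aryl groups differ at the ring position opposite C8, which holds a nitro group in one and a bromine atom in the other.

Each product is a neutral ring of five atoms, running C6, S3, O9, C8, C4, with a double bond between C8 and C4. C6 keeps its two methyl groups, C4 its hydrogen and C8 its aryl group.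

Which barrier is the lower is said only for gaps over 1.0 kcal/mol; the two barriers have one kind of zero: the separated molecules; both levels are asked on one set of geometries, optimised at B3LYP-D3(BJ)/def2-SVP; the barriers are told in electronic energy, in the gas phase.

At B3LYP-D3(BJ)/def2-SVP the barrier is 11.9 kcal/mol for the 4-nitrophenyl member and 13.1 kcal/mol for the 4-bromophenyl member; the 4-nitrophenyl member's is the lower by 1.2 kcal/mol.

The barriers at ωB97M-V/def2-TZVP are 22.8 kcal/mol for the 4-nitrophenyl member and 23.8 kcal/mol for the 4-bromophenyl member; the gap, 1.0 kcal/mol, is too close to call.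

The barriers move by +10.9 kcal/mol for the 4-nitrophenyl member and by +10.7 kcal/mol for the 4-bromophenyl member between B3LYP-D3(BJ)/def2-SVP and ωB97M-V/def2-TZVP; the 4-bromophenyl member's barrier less the 4-nitrophenyl member's makes a gap of +1.2 kcal/mol before the change and of +1.0 kcal/mol after, a move of 0.2 kcal/mol.

Taking the counted pairs of the class together, 562 pairs of 457 reactions, a gap moves by 0.5 kcal/mol in the median where a barrier moves by 10.3 kcal/mol (sizes alone), and by 1.1 kcal/mol or less in eight pairs of ten; 276 of the pairs have a gap that is called at B3LYP-D3(BJ)/def2-SVP: at ωB97M-V/def2-TZVP the order is kept in 214 of these, turned round in none and too close to call in 62; the count holds this pair too.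

If a further pair of this class is in question, the estimate of the gap at ωB97M-V/def2-TZVP is the gap at B3LYP-D3(BJ)/def2-SVP, to within 1.1 kcal/mol in eight cases of ten; a barrier by itself moves by 10.3 kcal/mol in the median, at least twice as far as a gap (0.5 kcal/mol); how true either level is lies outside these numbers.

Here the gap moves by 0.2 kcal/mol and so lies within the 1.1 kcal/mol that eight of ten keep; the 4-nitrophenyl member has the lower barrier at B3LYP-D3(BJ)/def2-SVP; at ωB97M-V/def2-TZVP the two are too close to call.

How often such an estimate holds was counted on some computed cases of the class; for further cases it may hold less often.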